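`COC[C:9]1=[CH:1][CH2:5][N:4]=[N:2][C@@H:6]1c1ccccc1`

A phenyl group on C6 and a methoxymethyl group on C9 are the substituents that mark the reacting ring in this case, drawn as `COC[C:9]1=[CH:1][CH2:5][N:4]=[N:2][C@@H:6]1c1ccccc1>>COC/[C:9]([CH:1]=[CH2:5])=[CH:6]/c1ccccc1.[N:4]#[N:2]`. The step drawn here, read from left to right, is a retro-Diels-Alder loss of dinitrogen from a 3,6-dihydropyridazine to a diene. The reactant, `COC[C:9]1=[CH:1][CH2:5][N:4]=[N:2][C@@H:6]1c1ccccc1`, carries a six-membered ring of four carbons and two nitrogens. Within that ring N2 and N4 are joined by a double bond, and each has one carbon partner: N2 is bonded to C6, and N4 to C5. C6 is a stereocentre as drawn and bears a hydrogen and the phenyl group beside its bonds to N2 and C9. C5 is a methylene carbon with no substituent, and its neighbour C1 bears one hydrogen. C9 holds the methoxymethyl group, and the ring double bond joins it to C1. Two products stand on the right. One is dinitrogen, `[N:4]#[N:2]`, which consists of N2 and N4 alone. The other is the open-chain diene, `[CH2:5]=[CH:1]/[C:9](=[CH:6]\c1ccccc1)COC`, which has no stereocentre. C5-N4 breaks and C6-N2 breaks, and the ring opens at both nitrogens. N2-N4, drawn double in the ring, is the triple bond of dinitrogen. C5-C1 rises to a double bond and ends the diene in a methylene group. C9-C6 also rises to a double bond, and the phenyl and methoxymethyl groups are drawn trans across it. C1-C9 drops to a single bond, the link between the two double bonds of the diene. A reaction energy is the difference between the separate, relaxed molecules of the two sides; the two levels differ in how the energy is computed, not in the structures: the geometries are those of B3LYP-D3(BJ)/def2-SVP; the energies are electronic, in the gas phase. This step's reaction energy reads -32.9 kcal/mol at B3LYP-D3(BJ)/def2-SVP and -39.1 kcal/mol at B3LYP-D3(BJ)/def2-TZVP; that is a shift of -6.2 kcal/mol. In this class, with 345 steps counted, the median shift is -6.1 kcal/mol and eight of ten fall between -6.6 kcal/mol and -5.5 kcal/mol; among those counted, this step lies inside that span. For a further step in this class, the estimate of the reaction energy at B3LYP-D3(BJ)/def2-TZVP is the value at B3LYP-D3(BJ)/def2-SVP less 6.1 kcal/mol, usually to within 0.6 kcal/mol (how far that span reaches from its median); the margin is on the shift between the two levels alone, not on how accurate either level is. Worked on this step, -32.9 kcal/mol less 6.1 kcal/mol makes -39.0 kcal/mol, where B3LYP-D3(BJ)/def2-TZVP gives -39.1 kcal/mol; the difference, 0.1 kcal/mol, is inside the margin.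

How often such an estimate holds was counted on some computed cases of the class; for further cases it may hold less often.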